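`C/[N:3]=[N:8]/[NH:6][CH:5](C)O`

The bonds that change lie in a ring of four atoms: C5, N6, N8 and N3. In the reactant `C/[N:3]=[N:8]/[NH:6][CH:5](C)O` the carbon C5, which carries a methyl group and a hydroxyl group, is bonded to N6, and N6 also bears a hydrogen. N6 is joined to N8, and N8 is drawn with a double bond to N3, the nitrogen that holds a methyl group. In the product `[H]/[N:6]=[N:8]/[N:3](C)[CH:5](C)O` the same carbon stands on N3, while N6 keeps its hydrogen and is drawn with the double bond to N8. Reading the two structures side by side gives the list of events. C5-N3 forms. C5-N6 breaks. N6-N8 rises to a double bond, and N8-N3 drops to a single bond. The carbon thus moves from one end of the chain of three nitrogen atoms to the other, and the central nitrogen N8 keeps both of its neighbours throughout.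

Three things are open. Where on the way from reactant to product does the transition state lie? How high is it? And do the two bonds at C5 change side by side, or one after the other?

To follow the bonds a measure is needed: bond orders are Wiberg bond orders in the IAO basis. For the energies, unless something else is named, an energy here is an electronic energy at B3LYP-D3(BJ)/def2-SVP in the gas phase, and a barrier is counted from the minimum at the reactant end of the path.

The place to look at is the top of the path, and there the two distances from C5 to the terminal nitrogen atoms. The computed path shows that at 51% of the stretch of the path in which the bonds change the electronic energy at B3LYP-D3(BJ)/def2-SVP in the gas phase is 61.4 kcal/mol above the minimum at the reactant end of the path, with C5-N3 at 2.32 Å (bond order 0.31), C5-N6 at 2.49 Å (0.21). C5 is there bound by two partial bonds, one to each end of the nitrogen chain, and the four reacting atoms close the ring named at the outset. As for the location of the saddle point, the transition state comes at 52% of the stretch of the path in which the bonds change, and judged by how far the bond changes have come, the transition state is central.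

The height of this point is the barrier of the step. The calculation gives a barrier of 61.4 kcal/mol in electronic energy above the minimum at the reactant end of the path at B3LYP-D3(BJ)/def2-SVP in the gas phase. A single-point energy on the same geometry yields a barrier of 67.3 kcal/mol in electronic energy above the minimum at the reactant end of the path at ωB97M-V/def2-TZVP//B3LYP-D3(BJ)/def2-SVP in the gas phase.

Beyond the top, the thing to watch is what remains between C5 and the nitrogen it has left, and how close the carbon has come to its new partner N3. Close to the end of the stretch, at 99% of the stretch of the path in which the bonds change the electronic energy at B3LYP-D3(BJ)/def2-SVP in the gas phase is 28.6 kcal/mol above the minimum at the reactant end of the path, with C5-N3 at 1.66 Å (bond order 0.84), C5-N6 at 2.70 Å (0.02).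

There remains the question of sequence for the two bonds at C5. The progress of each bond can be located separately on the path: C5-N6 is half changed at 26% of the stretch of the path in which the bonds change, whereas C5-N3 is half changed at 65% of that stretch. With regard to the course as a whole, the path has a single stage, and along the path C5-N3 lags behind C5-N6.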